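The question is how high the barrier is for the step `[C@H]1(c2[c:4](nc(CC)[nH]2)[Cl:8])C(=C(NC(=C1C(=O)OCC)C)C)C(OCc1ccccc1)=O.C[NH:6]C>>C(C1[C@H](C(C(OCc2ccccc2)=O)=C(NC=1C)C)c1[nH]c(n[c:4]1[NH+:6](C)C)CC)(OCC)=O.[Cl-:8]`, and how long C4-N6 and C4-Cl8 are at its transition state.

At first sight of the structures the forecaster reasoned that two neutral molecules would have to give an ammonium cation and a chloride anion. It reasoned that nothing would stabilise this separation of charge and that no proton would move during the step. The forecaster judged the ring a poor electrophile because it pictured an imidazole with a pyrrole-type nitrogen as electron rich. The neighbouring pyridine-type nitrogen should be the only feature able to accept some negative charge as the amine added. The forecaster thought a stable addition intermediate unlikely and expected one concerted transition state. That transition state should be late because the overall step should be strongly uphill. C4-N6 should be largely formed there, though it should remain longer than a normal single bond. C4-Cl8 should be greatly stretched, with chloride carrying much negative charge. The hydrogen on N6 might lean towards the departing chloride and give some relief, but the forecaster judged that the cost of separating charge would outweigh this. From these costs the forecaster guessed its barrier.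

The step is an attack by a neutral amine at a chlorine-bearing heteroaryl carbon. The origin of geometries and energies is OrbMol v2 (a neural network potential). Barriers start from the separate molecules, in gas-phase electronic energy, where nothing else is named.

The height comes first. This step has a barrier of 36.3 kcal/mol. The blind forecast of 50.0 kcal/mol for the barrier lies 13.7 kcal/mol over the calculated value. The path was followed from one starting conformer.

Charge and bonds come next. Bond orders (Wiberg) and charges come from GFN2-xTB. Between the partners, the substrate has taken up charge at the transition state, and the dimethylamine has given up charge at the saddle point.

C4-N6 forms in this step. The calculation gives a bond order of 0.46 for C4-N6 in the transition structure. Computed lengths are C4-N6 at 1.45 Å in the path's last minimum and C4-N6 at 1.84 Å at the saddle point. The forecast of 1.70 Å for C4-N6 is 0.14 Å shorter than the calculated value.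

C4-Cl8 breaks in this step. The optimised structure shows a bond order of 0.67 for C4-Cl8. The lengths for this bond are C4-Cl8 at 1.72 Å at the path's reactant end and C4-Cl8 at 2.00 Å at the transition state. The forecast of 2.40 Å for C4-Cl8 is 0.40 Å longer than the calculated value. The potential approximates ωB97M-V with def2-TZVPD. To agree with DFT on like steps, the energy of the saddle point was lowered by three tenths of a kcal/mol.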